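I start with what is drawn. `[cH:8]1[cH:4][cH:3]o[cH:6]1` is a five-membered ring with one oxygen. C3 and C6 are the two carbons bonded to that oxygen. C4 and C8 are the two carbons between them, and they are bonded to each other. Each ring carbon carries one hydrogen. Nothing else sits on the ring.

Now the second molecule, `CO/[CH:2]=[CH:9]/C=O`. It is an open chain with one carbon-carbon double bond, C2-C9, drawn trans. C2 carries a methoxy group. C9 carries an aldehyde group. The two ends of that double bond differ, and I note which end goes where.

The labelled change is `o1[cH:3][cH:4][cH:8][cH:6]1.CO/[CH:2]=[CH:9]/C=O>>CO[C@H:2]1[C@@H:3]2O[C@@H:6]([CH:8]=[CH:4]2)[C@@H:9]1C=O`. I read it bond by bond. C3-C2 forms. C6-C9 forms. Those are the two new bonds. C4-C8 rises to a double bond. C2-C9 drops to a single bond. C3-C4 drops to a single bond, and C8-C6 does too. At the transition state the reacting atoms form a ring of six atoms: C3, C4, C8, C6, C9 and C2. In the product the oxygen bridges C3 and C6.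

Where is the fork? The bonds are the same on both paths. The paths go by two names, exo and endo, and at both transition states the aldehyde's carbonyl group is s-cis to the reacting C2-C9 double bond. The exo path ends in `CO[C@@H:2]1[C@@H:9](C=O)[C@@H:6]2[CH:8]=[CH:4][C@H:3]1O2`. The endo path ends in `CO[C@@H:2]1[C@@H:9](C=O)[C@H:6]2[CH:8]=[CH:4][C@@H:3]1O2`. I compare the two drawings, and they differ at C3 and C6.

What would one expect from the structures alone? The forecaster reasoned that the carbonyl carbon on the endo path would lie over C4 and C8. It reasoned that extra orbital overlap there should lower the barrier. The forecaster thought that the compact transition state of a poor diene should cancel part of that gain. The forecaster judged that the endo path would have the lower barrier. The forecaster guessed a figure for the gap as well.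

Energies come in here, and energies are given in electronic energy at ωB97M-V/def2-TZVP//B3LYP-D3(BJ)/def2-SVP in the gas phase, unless something else is named, and a barrier is counted from the separated molecules. On the order of the two paths, the blind forecast that the endo path would have the lower barrier holds: the barrier in electronic energy above the separated molecules at ωB97M-V/def2-TZVP//B3LYP-D3(BJ)/def2-SVP in the gas phase on the exo path, 28.5 kcal/mol, is higher than that on the endo path, 27.2 kcal/mol. The blind forecast of 1.5 kcal/mol for the gap by which the endo path would lie below the other, both barriers taken in electronic energy above the separated molecules at ωB97M-V/def2-TZVP//B3LYP-D3(BJ)/def2-SVP in the gas phase, came out 0.2 kcal/mol too large, which counts as a hit.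

Now I follow each path to its saddle point. I take the exo path. The optimised structure there has lengths of 1.84 Å for C3-C2 and 2.33 Å for C6-C9 at the exo transition state. I turn to the endo path. Its saddle point shows lengths of 1.78 Å for C3-C2 and 2.37 Å for C6-C9 at the endo transition state.

Time to commit to the outcome. The endo path is favoured over the exo path, of the paths computed. In the calculation, the barrier in electronic energy above the separated molecules at ωB97M-V/def2-TZVP//B3LYP-D3(BJ)/def2-SVP in the gas phase of the endo path lies 1.3 kcal/mol below that of the exo path.

What sets the two saddle points apart? I take one question at a time. I begin with the bond at the methoxy end. C3-C2 at the endo transition state, 1.78 Å, is shorter than that bond at the exo transition state, 1.84 Å. Next comes the bond at the aldehyde end. C6-C9 at the endo transition state, 2.37 Å, is longer than that bond at the exo transition state, 2.33 Å.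

I also want a measure of progress for each new bond. By bond order is meant the Wiberg bond order in the IAO basis, at B3LYP-D3(BJ)/def2-SVP. I ask each path in turn. On the exo side, at the exo transition state, C6-C9 is less advanced than C3-C2. Then the endo side: C3-C2 is further along than C6-C9 at the endo transition state. I set the shares side by side, and the two paths are about the same in the share of its change in bond order that C3-C2 has made and the share of its change in bond order that C6-C9 has made, all at the transition state.

Where along the way do the saddle points stand? The transition state is central in both paths.

The products remain. I compare each side of the two reactions. The reaction energy in electronic energy between the separate, relaxed molecules of the two sides at ωB97M-V/def2-TZVP//B3LYP-D3(BJ)/def2-SVP in the gas phase on the exo path, -4.4 kcal/mol, is lower than that on the endo path, -2.9 kcal/mol.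

One check is left, the energy at the level of the geometries. The barrier in electronic energy above the separated molecules at B3LYP-D3(BJ)/def2-SVP in the gas phase on the exo path, 25.2 kcal/mol, is higher than that on the endo path, 23.3 kcal/mol.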